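Two bonds have to break in `Cl[C:7]1=[CH:10][C@@H:6]2[CH:3]=[CH:4][C@H:2]1[CH2:8][CH2:11]2>>Cl[c:7]1[cH:10][cH:6][cH:3][cH:4][cH:2]1.[CH2:8]=[CH2:11]`, C6-C11 and C2-C8, and no bond between a new pair of atoms has to be made. The step drawn here, read from left to right, is a retro-Diels-Alder loss of an alkene from a bicyclooctadiene to an arene. The reactant `Cl[C:7]1=[CH:10][C@@H:6]2[CH:3]=[CH:4][C@H:2]1[CH2:8][CH2:11]2` is a chlorinated bicyclooctadiene with two bridgeheads, C2 and C6, each bearing one hydrogen. Three two-carbon bridges join them: the alkene C7-C10, the alkene C3-C4 and the saturated C8-C11. Chlorine sits on C7, the alkene carbon bonded to C2, while C10, bonded to C6, bears one hydrogen. C3 and C4 bear one hydrogen each, and C8 and C11 are methylene carbons. The products are chlorobenzene `Cl[c:7]1[cH:10][cH:6][cH:3][cH:4][cH:2]1`, with a new benzene ring made of C2, C7, C10, C6, C3 and C4, and ethene `[CH2:8]=[CH2:11]`, where C8-C11 rises to a double bond. Geometries from B3LYP-D3(BJ)/def2-SVP; on them electronic energies in the gas phase, barriers from the reactant at its lowest located minimum. This step's barrier reads 29.3 kcal/mol at B3LYP-D3(BJ)/def2-SVP and 26.7 kcal/mol at B3LYP-D3(BJ)/def2-TZVP, a move by -2.6 kcal/mol. In its class, 124 steps computed alike, the same change comes to -2.5 kcal/mol in the median and to between -2.8 kcal/mol and -2.2 kcal/mol in eight of ten: this step lies inside that span. The barrier at B3LYP-D3(BJ)/def2-TZVP of a next step computed alike is estimated by its barrier at B3LYP-D3(BJ)/def2-SVP with the class's median added, give or take 0.3 kcal/mol: the sum lay that near in eight of ten or more of the steps counted. Left as it stands, this step's 29.3 kcal/mol at B3LYP-D3(BJ)/def2-SVP lies 2.6 kcal/mol from its barrier at B3LYP-D3(BJ)/def2-TZVP; adding the median gives 26.8 kcal/mol and leaves 0.1 kcal/mol: within the allowance. This step belongs to the 124 steps counted. B3LYP-D3(BJ)/def2-TZVP puts this step's barrier too low: on the same geometries ωB97M-V/def2-TZVP gives 35.6 kcal/mol.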